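Here is the step as drawn, and you begin with the groups on its reacting atoms: `CC[CH2:6][C:9](=O)[N:2]=[N+:4]=[N-:8]>>CC[CH2:6][N:2]=[C:9]=O.[N:4]#[N:8]`. As drawn, from left to right, this step is a Curtius rearrangement.

What is the reactant? It is `CC[CH2:6][C:9](=O)[N:2]=[N+:4]=[N-:8]`, butanoyl azide: a straight chain of four carbons that ends in the carbonyl carbon C9. What sits on C9? It has three neighbours: the carbonyl oxygen, the methylene carbon C6 and the nitrogen N2. Beyond C6 you find an ethyl group, so C6 is the head of a plain propyl group, with no branch, no ring and no further heteroatom. The azide group is a row of three nitrogens, N2, N4 and N8. As drawn, N4 carries a formal positive charge and N8 a formal negative charge, while N2 has a single bond to C9 and a double bond to N4.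

Which bonds must change? Two bonds break, C6-C9 and N2-N4, and one new bond forms, C6-N2. The propyl group thus leaves C9 and ends up on the neighbouring nitrogen, and the pair N4 and N8 leaves the molecule. C9-N2 rises to a double bond. N4-N8, drawn as a double bond in the azide, becomes a triple bond.

And what stands on the right? One molecule has become two, and neither carries a formal charge. In propyl isocyanate, `CC[CH2:6][N:2]=[C:9]=O`, N2 bears the propyl group, and C9 bears two double bonds, one to N2 and one to oxygen. The other product is dinitrogen, `N#N`.

Gas phase, electronic energies, barriers from the reactant at its lowest located minimum; the geometries come from B3LYP-D3(BJ)/def2-SVP. At B3LYP-D3(BJ)/def2-SVP this step's barrier is 36.4 kcal/mol, at B3LYP-D3(BJ)/def2-TZVP 30.3 kcal/mol: a move by -6.1 kcal/mol. The class's own record, 203 steps computed alike: a median move of -5.7 kcal/mol, eight of ten from -6.8 kcal/mol to -5.2 kcal/mol: this step lies inside that span. For a next step of this class computed alike: add the class's median to the barrier at B3LYP-D3(BJ)/def2-SVP and allow for 1.1 kcal/mol: so near the sum came to the barrier at B3LYP-D3(BJ)/def2-TZVP in eight of ten or more of these steps. Tried on this step: 30.7 kcal/mol expected, 30.3 kcal/mol found at B3LYP-D3(BJ)/def2-TZVP: off by 0.4 kcal/mol, inside the allowance.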